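Two bonds have to be made and none has to be broken outright in the reaction `FC(F)(F)[C:6]#[N+:8][N-:1]c1ccccc1.c1coc([C:7]#[N:9])n1>>FC(F)(F)[c:6]1[n:8][n:1](-c2ccccc2)[c:7](-c2ncco2)[n:9]1`: C6-N9 and N1-C7.

The step drawn here, read from left to right, is a 1,3-dipolar cycloaddition of a nitrile imine to a cyano group.

On the left, C6 carries the trifluoromethyl group and is triple-bonded to N8. N8 bears a formal positive charge and is bonded to N1, which bears a formal negative charge and the phenyl ring. The other species holds C7 and N9 as its cyano group, with C7 attached to the carbon between the oxygen and the nitrogen of a five-membered ring. Each new bond joins one atom of each species: C6 and N1 are the two ends of the chain C6, N8, N1, and C7 and N9 are the two ends of the cyano group.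

On the right, C6 is bonded to N9 and N1 to C7, while N8 stands between C6 and N1, so C6, N8, N1, C7 and N9 make up one new ring. The trifluoromethyl group stays on C6, the phenyl ring on N1 and the other ring on C7. The formal charges on N8 and N1 are gone. The phenyl ring and the oxygen-bearing ring stand whole on both sides.

Three questions stay open after this reading of the structures: one on place, one on height, one on sequence. Two conventions come first. The setting, unless another is named: electronic energy, B3LYP-D3(BJ)/def2-SVP, the gas phase, with a barrier measured from the complex of the two partners. Charges are IAO charges and bond orders are Wiberg bond orders in the IAO basis.

Where does the transition state lie? 23% of the stretch of the path in which the bonds change lies before the transition state. Early or late is judged here by the bond orders: on average the two forming bonds have come 17% of their way at the transition state (early under 40%, late over 60%), which makes it early; the place on the way, in per cent of the stretch, is a second measure. The atoms to look at are C6 and N9, then N1 and C7. At 23% of the stretch of the path in which the bonds change, the electronic energy at B3LYP-D3(BJ)/def2-SVP in the gas phase is 11.6 kcal/mol above the complex of the two partners, with C6-N9 at 2.01 Å (bond order 0.32), N1-C7 at 2.51 Å (0.13).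

How high is the barrier of this step? The calculation gives a barrier of 11.6 kcal/mol at B3LYP-D3(BJ)/def2-SVP in the gas phase, in electronic energy, above the complex of the two partners, and beside it stands a barrier of 13.7 kcal/mol at ωB97M-V/def2-TZVP//B3LYP-D3(BJ)/def2-SVP in the gas phase, in electronic energy, above the complex of the two partners.

Do C6-N9 and N1-C7 change together or one after the other? Along the path N1-C7 lags behind C6-N9. C6-N9 reaches half of its change at 37% of the stretch of the path in which the bonds change, and N1-C7 reaches half of its change at 70% of that stretch. The path runs in one stage.

Turn now to N1 and C7, with C6 and N9 beside them. At 74% of the stretch of the path in which the bonds change, the electronic energy at B3LYP-D3(BJ)/def2-SVP in the gas phase is 24.0 kcal/mol below the complex of the two partners, with C6-N9 at 1.38 Å (bond order 1.17), N1-C7 at 1.92 Å (0.68). At 74% of that stretch the path is not yet at its end: the energy there lies 52.1 kcal/mol above the minimum at the product end of the path. For the whole step the calculation finds a -76.1 kcal/mol reaction energy at B3LYP-D3(BJ)/def2-SVP in the gas phase, in electronic energy, between the minima at the two ends of the path.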